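When a ring closes from two open molecules, which of its two new carbon-carbon bonds gets there first? The step in question is `O=[C:3]=[C:9](F)F.CC(C)([N+](=O)[O-])[C:4]#[CH:8]>>CC(C)([N+](=O)[O-])[C:4]1=[CH:8][C:9](F)(F)[C:3]1=O`. The step drawn here, read from left to right, is a [2+2] cycloaddition of a ketene with an alkyne to a cyclobutenone. Partner A is `O=[C:3]=[C:9](F)F`, which bears C3 and C9, and partner B is `[CH:8]#[C:4]C(C)(C)[N+](=O)[O-]`, which bears C4 and C8. In partner A, C3 carries the oxygen and is doubly bonded to C9, which bears two fluorines. In partner B, C4 and C8 are joined by a triple bond; C8 carries a hydrogen, and C4 is attached to a carbon bearing two methyl groups and a nitro group. Two bonds form, C9-C8 and C3-C4, so a ring of four carbons closes. C9-C3 drops to a single bond, and C4-C8, a triple bond on the left, stands as the ring's double bond on the right. By bond order is meant the Wiberg bond order in the IAO basis, by charge the IAO charge, at B3LYP-D3(BJ)/def2-SVP. Do the two new bonds grow in the same measure, or does one run ahead? Which partner gives electrons, and what does it cost to bend each partner into shape?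

The saddle point, with a single imaginary frequency of 291i cm-1, has lengths of 2.73 Å for C9-C8 and 1.98 Å for C3-C4 at the transition state. In the product ring the same bonds appear as C3-C4 at 1.50 Å at the product end of the path and C9-C8 at 1.52 Å. How far has each come at the saddle point? Here C3-C4 has made 33% of its change in bond order at the transition state, while C9-C8 has made 10% of its change in bond order. Along the path C3-C4 changes before C9-C8. The path runs in two stages through a single transition state, with no minimum between them, and the transition state is early. In the motion across the saddle point, C3-C4 makes up 97% of the stretching of the two forming bonds in the imaginary mode.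

Turning to the flow of electrons, partner B has given up 0.21 e of charge at the transition state, and partner A has taken up 0.21 e of charge at the transition state. At C8, the terminal carbon of the triple bond, the calculation pairs a charge of -0.20 e on C8 at the reactant end of the path with a charge of -0.09 e on C8 at the transition state.

How high is the climb, and where does the step end? Energies are given in electronic energy at ωB97X-D/def2-SVP//B3LYP-D3(BJ)/def2-SVP in the gas phase and a barrier is counted from the separated molecules, unless something else is named. The barrier in electronic energy above the separated molecules in the gas phase, always with the saddle point and the minima on both sides as optimised at B3LYP-D3(BJ)/def2-SVP, comes to 3.5 kcal/mol at B3LYP-D3(BJ)/def2-SVP, 8.3 kcal/mol at ωB97X-D/6-311+G(d,p), 9.6 kcal/mol at ωB97X-D/def2-TZVP and 6.9 kcal/mol at ωB97X-D/def2-SVP. For the cost of bending each partner into shape, the 15.1 kcal/mol of electronic energy to distort partner A, the 4.0 kcal/mol of electronic energy to distort partner B and the electronic interaction energy of -15.6 kcal/mol between them add up to the barrier of 3.5 kcal/mol in electronic energy above the separated molecules at B3LYP-D3(BJ)/def2-SVP in the gas phase. The step closes with a -81.9 kcal/mol reaction energy between the separate, relaxed molecules of the two sides, in electronic energy at ωB97X-D/def2-SVP//B3LYP-D3(BJ)/def2-SVP in the gas phase.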